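Let us put the step on the board: `O=[c:8]1[o:6][n:9][c:7]([CH:1]2CCC2)[o:5]1>>O=[C:8]=[O:6].C1C[CH:1]([N:9]=[C:7]=[O:5])C1`. Three bonds have to break, C1-C7, N9-O6 and C8-O5, and one has to form, C1-N9. The step drawn here, read from left to right, is a loss of carbon dioxide from a dioxazolone to an isocyanate (the Lossen type).

On the left we have a five-membered ring with an exocyclic carbonyl oxygen, and a four-membered carbon ring is attached to it. Round the ring the atoms run C8, O6, N9, C7, O5, and back to C8. C8 carries the carbonyl oxygen, and C7 carries C1, the ring carbon of the cyclobutyl group. On the right stand `O=[C:8]=[O:6]` and `[O:5]=[C:7]=[N:9][CH:1]1CCC1`. C8 and O6 leave with the carbonyl oxygen as carbon dioxide. O5 stays on C7, and C7 stays on N9, while C1 moves from C7 to N9. C7-O5 rises to a double bond in the isocyanate, and O6-C8 rises to a double bond in the carbon dioxide. The drawing tells us which atoms go where, and that needs no number yet.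

We now want distances and energies along the path, and two conventions come with them. By bond order is meant the Wiberg bond order in the IAO basis. Barriers are counted from the minimum at the reactant end of the path; unless something else is named they are given in electronic energy, in the gas phase, at B3LYP-D3(BJ)/def2-SVP.

We look at the ring bonds C8-O5 and N9-O6, and at C1 between C7 and N9. In the calculation, at 1% of the stretch of the path in which the bonds change the electronic energy at B3LYP-D3(BJ)/def2-SVP in the gas phase is 6.2 kcal/mol above the minimum at the reactant end of the path, with C1-N9 at 2.41 Å (bond order 0.01), C1-C7 at 1.50 Å (1.00), N9-O6 at 1.47 Å (0.94), C8-O5 at 1.53 Å (0.82).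

Where does the transition state lie? The transition state comes at 36% of the stretch of the path in which the bonds change. How high is that saddle point? The calculation puts the climb at a barrier of 37.2 kcal/mol in electronic energy above the minimum at the reactant end of the path at B3LYP-D3(BJ)/def2-SVP in the gas phase. Right beside it stands a barrier of 41.4 kcal/mol in electronic energy above the minimum at the reactant end of the path at ωB97M-V/def2-TZVP//B3LYP-D3(BJ)/def2-SVP in the gas phase.

How far have the bond orders moved at that saddle point? The four forming and breaking bonds have made 44% of their change in bond order at the transition state, on average: by that measure (under 40% early, over 60% late) it is central; where it lies on the way, in per cent of the stretch, is another measure.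

Do the ring bonds and the bonds at C1 change together or one after the other? Along the path N9-O6 changes before C1-N9, and along the path N9-O6 changes before C1-C7. Along the path C8-O5 changes before C1-N9, and along the path C1-C7 lags behind C8-O5. Along the path the bonds change in one stage.

We turn back to C1, which has to leave C7 for N9. How far has it gone along the stretch? The calculation has it that at 74% of the stretch of the path in which the bonds change the electronic energy at B3LYP-D3(BJ)/def2-SVP in the gas phase is 8.1 kcal/mol above the minimum at the reactant end of the path, with C1-N9 at 1.83 Å (bond order 0.58), C1-C7 at 1.89 Å (0.26), N9-O6 at 2.54 Å (0.00), C8-O5 at 2.52 Å (0.02). The point at 74% of that stretch is not the path's end: its energy stands 53.6 kcal/mol above the minimum at the product end of the path. For the whole step, the calculation finds a reaction energy of -45.5 kcal/mol in electronic energy between the minima at the two ends of the path at B3LYP-D3(BJ)/def2-SVP in the gas phase.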